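I start at the reactant end of the path, with every bond as drawn on the left. The whole reaction, as drawn, is `C[N:9]=[N+:5]=[N-:6].C[C:4](C)=[CH:8]C1OCCO1>>C[N:9]1[N:5]=[N:6][C:4](C)(C)[C@@H:8]1C1OCCO1`. As drawn, from left to right, this step is a 1,3-dipolar cycloaddition of an azide to an alkene.

I read the azide `C[N:9]=[N+:5]=[N-:6]` atom by atom. N9 carries the methyl group. N9 is joined to N5, and N5 is joined to the terminal N6. N5 bears the positive formal charge, and N6 bears the negative one. Then I read the alkene `C[C:4](C)=[CH:8]C1OCCO1`. C4 carries two methyl groups. C8 carries one hydrogen and a five-membered ring with two oxygens. C4 and C8 share the double bond.

Now I look at the right side, `C[N:9]1[N:5]=[N:6][C:4](C)(C)[C@@H:8]1C1OCCO1`, and commit to a list. Two bonds form: N9-C8 and N6-C4. N9-N5 drops to a single bond. C8-C4 drops to a single bond. N5-N6 is drawn double on both sides. The new ring holds N9, N5, N6, C4 and C8. N9 keeps its methyl group. C4 keeps both of its methyl groups. C8 keeps its hydrogen and the ring with the two oxygens. That much I can read off the drawing, and I take it as settled.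

Three things stay open for me: where the transition state lies, how far the forming bonds have come there, and how high it stands. I will take them one at a time.

I fix my terms now. Energies are given in electronic energy at B3LYP-D3(BJ)/def2-SVP in the gas phase and a barrier is counted from the complex of the two partners, unless something else is named. Also, by bond order is meant the Wiberg bond order in the IAO basis, by charge the IAO charge.

The atoms to watch are N9, C8, N6 and C4. In the calculation, the point at 3% of the stretch of the path in which the bonds change has an electronic energy at B3LYP-D3(BJ)/def2-SVP in the gas phase of 12.2 kcal/mol above the complex of the two partners, with 2.51 Å for N9-C8 (bond order 0.06), 2.61 Å for N6-C4 (0.05).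

Where does the transition state lie? The transition state comes at 43% of the stretch of the path in which the bonds change.

How far have the two forming bonds come at the transition state? The two forming bonds have made 34% of their change in bond order at the transition state, on average: by that measure (under 40% early, over 60% late) it is early; where it lies on the way, in per cent of the stretch, is another measure.

How high does the transition state stand? On the computed path, the climb comes out as a 20.7 kcal/mol barrier at B3LYP-D3(BJ)/def2-SVP in the gas phase, in electronic energy, above the complex of the two partners, and beside it stands a 25.4 kcal/mol barrier at ωB97M-V/def2-TZVP//B3LYP-D3(BJ)/def2-SVP in the gas phase, in electronic energy, above the complex of the two partners.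

I note the shape and move on. The path has a single stage.

I go back to N9-C8 and N6-C4, now on the product side of the saddle point. Next comes this: the point at 97% of the stretch of the path in which the bonds change has an electronic energy at B3LYP-D3(BJ)/def2-SVP in the gas phase of 10.2 kcal/mol below the complex of the two partners, with 1.62 Å for N9-C8 (bond order 0.89), 1.57 Å for N6-C4 (0.91).

The point at 97% of that stretch is not the path's end: its energy stands 14.9 kcal/mol above the minimum at the product end of the path. The calculation closes with a reaction energy of -25.1 kcal/mol at B3LYP-D3(BJ)/def2-SVP in the gas phase, in electronic energy, between the minima at the two ends of the path.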